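`C/[C:3](c1c(F)c(F)c(F)c(F)c1F)=[S+:5]\[O-:6].N#C[C:8]#[C:4]C#N>>C[C@@:3]1(c2c(F)c(F)c(F)c(F)c2F)[S:5][O:6][C:4](C#N)=[C:8]1C#N`

`C/[C:3](c1cccc(C#N)c1)=[S+:5]\[O-:6].N#C[C:8]#[C:4]C#N>>C[C@@:3]1(c2cccc(C#N)c2)[S:5][O:6][C:4](C#N)=[C:8]1C#N`

The two reactions shown share their class: either one, taken from left to right as drawn, is a 1,3-dipolar cycloaddition of a sulfine (a thiocarbonyl oxide) to an alkyne.

The single change between the two reactions is the group on C3: a pentafluorophenyl ring in the pentafluorophenyl member, a 3-cyanophenyl ring in the 3-cyanophenyl member. The left-hand side of each reaction holds two molecules. One is the sulfine: C3 carries a methyl group and the changed group and is double-bonded to S5, which bears a positive charge, and S5 is bound to O6, which bears a negative charge. The other is the alkyne, with a triple bond between C8 and C4 and a cyano group on each of these two carbons. The right-hand side holds one molecule, with a five-membered ring running C3, S5, O6, C4, C8 and back to C3.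

The right-hand side has two new bonds, the same in both members: C3-C8 and O6-C4. C3-S5 drops to a single bond, and C8-C4 is a double bond where the left-hand side has a triple bond. The charges on S5 and O6 are gone. As drawn, no bond between these atoms is lost altogether.

The changed group is bound directly to C3 on each side, an atom whose bonds change. The five fluorine atoms of the pentafluorophenyl member and the cyano group on the ring of the 3-cyanophenyl member stand further off, on the ring itself.

Lower means more negative or less positive, and a lower member is named only where the two differ by more than 1.0 kcal/mol; a reaction energy is, for both members, the difference between the separate, relaxed molecules of the two sides, left-hand side subtracted from right-hand side; the structures of reactants and products were optimised once, at B3LYP-D3(BJ)/def2-SVP, and their harmonic frequencies come from that level too; only the kind of energy changes; level and medium stay B3LYP-D3(BJ)/def2-SVP and the gas phase; the conditions behind a free energy are an ideal gas at 1 atm for each molecule, and 298.15 K; a product that is one molecule has less free motion than the two reactants had, and only the free energy counts that loss of entropy.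

In electronic energy, -53.0 kcal/mol is computed as the reaction energy of the pentafluorophenyl member, -53.7 kcal/mol as that of the 3-cyanophenyl member: a difference of 0.7 kcal/mol, too close to call.

In free energy the reaction energy of the pentafluorophenyl member is -36.9 kcal/mol and that of the 3-cyanophenyl member -38.8 kcal/mol; the difference comes to 1.9 kcal/mol, and the lower value belongs to the 3-cyanophenyl member.

The difference, the 3-cyanophenyl member's reaction energy less the pentafluorophenyl member's, is itself a reaction energy: that of a formal exchange, the 3-cyanophenyl member's reaction run forwards and the pentafluorophenyl member's run backwards.

Between electronic energy and free energy the shifts in reaction energy are +16.1 kcal/mol for the pentafluorophenyl member, +14.9 kcal/mol for the 3-cyanophenyl member; the difference between the two changes by 1.2 kcal/mol, from -0.7 kcal/mol to -1.9 kcal/mol.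

For 566 pairs from 461 reactions of the class, 0.6 kcal/mol is the median size of a difference's change, 17.2 kcal/mol that of a reaction energy's shift; in eight pairs out of ten the change is 1.0 kcal/mol or less; a lower member can be named in electronic energy in 435 pairs: in free energy the same member is lower in 403, the other in none, and the call is too close in 32; this pair was itself counted.

Looking ahead to the next pair of this class, take the difference as it stands in electronic energy and use that value in free energy: eight pairs out of ten stay within 1.0 kcal/mol; the ranking is kept in 403 of 435 ranked pairs; single reaction energies are shifted at least twice as much, 17.2 kcal/mol against 0.6 kcal/mol in the median; the 1.0 kcal/mol reflects how the differences scatter, not how accurate the harmonic treatment is.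

In this pair the difference changes by 1.2 kcal/mol, outside the rule's 1.0 kcal/mol; no ranking can be given in electronic energy; in free energy the 3-cyanophenyl member is the lower.

How often such an estimate holds was counted on some computed cases of the class; for further cases it may hold less often.

The def2-SVP basis is too small for the bonds of oxidised sulfur. The electronic reaction energies are better taken from ωB97M-V/def2-TZVP, which on the same geometries gives -48.0 kcal/mol for the pentafluorophenyl member and -49.6 kcal/mol for the 3-cyanophenyl member.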